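For the step `C[C:7](C)=[S+:2][O-:1].CC[C:6](C(=O)OC)=[CH2:3]>>CC[C@@:6]1(C(=O)OC)[C:7](C)(C)[S:2][O:1][CH2:3]1`, which bonds are made and broken, what structure results, and how high is the barrier?

Two bonds have to be made: C7-C6 and O1-C3. No bond breaks outright. C7-S2 drops to a single bond, and C6-C3 drops to a single bond. S2-O1 is drawn as a single bond on both sides of the arrow.

In `C[C:7](C)=[S+:2][O-:1]` the atoms C7, S2 and O1 make a chain of three. C7 carries two methyl groups and a double bond to S2. S2 bears a formal positive charge, and O1, at the end of the chain, bears a formal negative charge. In `[CH2:3]=[C:6](CC)C(=O)OC` the atoms C6 and C3 share the double bond. C6 carries an ethyl group and a methyl ester group, and C3 is a methylene end.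

The two ends of the chain, C7 and O1, take up the new bonds, and S2 in the middle gains no new neighbour. The pairing as drawn is specific: C7 joins the substituted carbon C6, and O1 joins the methylene end C3. Both links close a ring of five atoms in `CC[C@:6]1(C(=O)OC)[CH2:3][O:1][S:2][C:7]1(C)C`, and this ring runs C6, C7, S2, O1, C3 and back to C6.

In this product C6 has four carbon neighbours, namely C7, C3, the ethyl carbon and the ester carbon, and it is drawn as a stereocentre. C3 is a ring methylene between C6 and O1, and S2 links C7 to O1. S2 and O1 carry no formal charge here.

At the saddle point the reacting atoms form a ring of five atoms, and the calculation has the shape exo, with the ester carbonyl group s-trans to the reacting C6-C3 double bond. How high does this saddle point stand?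

No structure was relaxed in a solvent: each number there rests on single points at the gas-phase geometries and is set against the gas phase; energies are electronic, at B3LYP-D3(BJ)/def2-SVP, the barrier counted from the complex of the two partners; 0.5 kcal/mol or less counts as about the same. For this step the calculation finds a barrier of 18.5 kcal/mol in the gas phase. Acetonitrile raises the barrier by 1.4 kcal/mol in the conductor-like model and raises it by 0.8 kcal/mol in SMD. The methyl groups on C7 and the ethyl group on C6 stand as drawn on both sides of the arrow. Toluene raises the barrier by 0.7 kcal/mol in the conductor-like model and raises it by 0.3 kcal/mol in SMD: the second counts as about the same as in the gas phase. Acetonitrile leaves the barrier 0.7 kcal/mol above where toluene leaves it, both in the conductor-like model. Charges are IAO charges. The labelled atoms are C7, S2 and O1 of the chain and C6 and C3 of the alkene: C7-C6 and O1-C3 form at them, C7-S2 and C6-C3 each drop to a single bond, and S2-O1 joins its two atoms on both sides, drawn single. Signs aside, the labelled atoms bear 0.52 e less charge at the transition state than at the reactant end of the path. Take 100 steps computed alike whose labelled atoms bear over 0.10 e less charge, signs aside, at the transition state: acetonitrile in the conductor-like model lowers the barrier in 31 of them, leaves it about the same in 36 and raises it in 33; this step is among the 33 with the higher barrier; in SMD acetonitrile raises this step's barrier. A basis as small as def2-SVP describes oxidised sulfur poorly. On the same geometries the more reliable ωB97M-V/def2-TZVP gives this step a gas-phase barrier of 27.0 kcal/mol.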